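The anion `C[C:2](=O)[O:5][N-:9][C:6](=[O:3])[c:1]1ccoc1` places its reacting atoms in one short chain. N9 bears the formal negative charge and stands between two groups. On one side lies C6, a carbonyl carbon that carries O3. On the other lies O5, the oxygen that ties N9 to an acetyl group whose carbonyl carbon is C2. C6 is also bonded to C1, a carbon of a five-membered furan ring. The step as drawn is `C[C:2](=O)[O:5][N-:9][C:6](=[O:3])[c:1]1ccoc1>>C[C:2](=O)[O-:5].c1c[c:1]([N:9]=[C:6]=[O:3])co1`. The step drawn here, read from left to right, is a Lossen rearrangement of an O-acyl hydroxamate anion to an isocyanate and a carboxylate ion.

The drawing shows what must change. Two bonds break, N9-O5 and C1-C6, and one forms, C1-N9. C6-N9 rises to a double bond. The formal negative charge stands on N9 on the left and on O5 on the right, where O5 remains attached to C2 in the carboxylate ion. The ring comes through intact and now carries the nitrogen end of the isocyanate.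

From the structures one would expect C1 to move to N9 in a single motion as the acetate leaves. The forecaster reasoned that the acetate should depart easily. It thought that an electron-rich ring should migrate readily. The forecaster concluded that both features should ease the barrier. For the overall energy change, the forecaster argued that a weak nitrogen-oxygen bond and the bond from C6 to the ring would be traded for a strong isocyanate system and a new carbon-nitrogen bond. It also expected a well-stabilized acetate to emerge from a less stabilized amide anion. The forecaster inferred that the step should run downhill.

How high, then, is the saddle point? Unless something else is named, an energy here is an electronic energy at ωB97M-V/def2-TZVP on geometries from B3LYP-D3(BJ)/ma-def2-SVP (with p functions on hydrogen) in a conductor-like polarizable continuum model of water, and a barrier is counted from the reactant at its lowest located minimum; the geometries were optimised in that medium too. The calculation finds a 32.3 kcal/mol barrier in electronic energy above the reactant at its lowest located minimum at ωB97M-V/def2-TZVP//B3LYP-D3(BJ)/ma-def2-SVP (with p functions on hydrogen) in a conductor-like polarizable continuum model of water. The blind forecast of 22.0 kcal/mol for the barrier in electronic energy above the reactant at its lowest located minimum at ωB97M-V/def2-TZVP//B3LYP-D3(BJ)/ma-def2-SVP (with p functions on hydrogen) in a conductor-like polarizable continuum model of water was 10.3 kcal/mol too low.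

That figure is only the bare electronic one, and the same saddle point can be quoted in other kinds of energy. Going from electronic energy to electronic energy with zero-point energy at B3LYP-D3(BJ)/ma-def2-SVP (with p functions on hydrogen) in a conductor-like polarizable continuum model of water lowers the barrier, counted from the reactant at its lowest located minimum, by 2.9 kcal/mol. For enthalpy the step has a 30.0 kcal/mol barrier in enthalpy above the reactant at its lowest located minimum at ωB97M-V/def2-TZVP//B3LYP-D3(BJ)/ma-def2-SVP (with p functions on hydrogen) in a conductor-like polarizable continuum model of water.

The free energy of activation is the difference in Gibbs energy between the saddle point and the reactant, the quantity that enters a rate expression. The harmonic treatment yields a 27.6 kcal/mol barrier in free energy (harmonic, 1 atm) above the reactant at its lowest located minimum at ωB97M-V/def2-TZVP//B3LYP-D3(BJ)/ma-def2-SVP (with p functions on hydrogen) in a conductor-like polarizable continuum model of water. Handling the low modes after Grimme yields a 28.3 kcal/mol barrier in free energy (low modes after Grimme, 1 atm) above the reactant at its lowest located minimum at ωB97M-V/def2-TZVP//B3LYP-D3(BJ)/ma-def2-SVP (with p functions on hydrogen) in a conductor-like polarizable continuum model of water. The change of standard state brings a 27.6 kcal/mol barrier in free energy (harmonic, 1 M) above the reactant at its lowest located minimum at ωB97M-V/def2-TZVP//B3LYP-D3(BJ)/ma-def2-SVP (with p functions on hydrogen) in a conductor-like polarizable continuum model of water and a 28.3 kcal/mol barrier in free energy (low modes after Grimme, 1 M) above the reactant at its lowest located minimum at ωB97M-V/def2-TZVP//B3LYP-D3(BJ)/ma-def2-SVP (with p functions on hydrogen) in a conductor-like polarizable continuum model of water.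

What remains is where the step leads. The path closes with a reaction energy of -30.7 kcal/mol in electronic energy between the minima at the two ends of the path at B3LYP-D3(BJ)/ma-def2-SVP (with p functions on hydrogen) in a conductor-like polarizable continuum model of water. The step has a reaction energy of -25.8 kcal/mol in electronic energy between the minima at the two ends of the path at ωB97M-V/def2-TZVP//B3LYP-D3(BJ)/ma-def2-SVP (with p functions on hydrogen) in a conductor-like polarizable continuum model of water. The products have a reaction energy of -22.1 kcal/mol in electronic energy between the separate, relaxed molecules of the two sides at ωB97M-V/def2-TZVP//B3LYP-D3(BJ)/ma-def2-SVP (with p functions on hydrogen) in a conductor-like polarizable continuum model of water. The blind forecast of -38.0 kcal/mol for the reaction energy in electronic energy between the separate, relaxed molecules of the two sides at ωB97M-V/def2-TZVP//B3LYP-D3(BJ)/ma-def2-SVP (with p functions on hydrogen) in a conductor-like polarizable continuum model of water was 15.9 kcal/mol too low.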